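Read off the drawing first: `C[c:2]1[n:9][n:6][cH:8][n:1][n:3]1.[CH:7]#[CH:5]>>C[C@@:2]12[N:9]=[N:6][C@@H:8]([N:1]=[N:3]1)[CH:5]=[CH:7]2`. In the ring `C[c:2]1[n:9][n:6][cH:8][n:1][n:3]1`, C2 carries a methyl group and C8 carries a hydrogen, with N3 and N1 between them on one side and N9 and N6 on the other. In the hydrogen member the alkyne is `[CH:7]#[CH:5]`, with a hydrogen on each of C5 and C7. The one change: a (trimethylsilyl)methyl group replaces the hydrogen on C5, giving the partner `[CH:7]#[C:5]C[Si](C)(C)C`. C7 keeps its hydrogen. The two bonds that form are C2-C7 and C8-C5, so the group sits directly on an atom that gains a bond, with its silicon one carbon away from C5. C5 ends up bonded to C8, the ring carbon with the hydrogen, and C7 to C2, the one with the methyl group.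

The forecaster pictured the ring as a very electron-poor partner that would take density from the alkyne's filled level. The forecaster thought acetylene would be a poor donor. The forecaster reasoned that the carbon-silicon bond would be a strong donor and would raise the alkyne's filled level. The forecaster expected the (trimethylsilyl)methyl member to have the lower barrier, and it guessed a size for the gap as well.

The level is ωB97M-V/def2-TZVP//B3LYP-D3(BJ)/def2-SVP in the gas phase, the energies are given in electronic energy and a barrier is counted from the separated molecules, unless something else is named. The blind forecast that the (trimethylsilyl)methyl member would have the lower barrier holds: the barrier in electronic energy above the separated molecules at ωB97M-V/def2-TZVP//B3LYP-D3(BJ)/def2-SVP in the gas phase for the (trimethylsilyl)methyl member, 16.6 kcal/mol, is lower than that for the hydrogen member, 17.9 kcal/mol. On the margin, the blind forecast of 3.0 kcal/mol for the gap by which the (trimethylsilyl)methyl member would lie below the other, both barriers taken in electronic energy above the separated molecules at ωB97M-V/def2-TZVP//B3LYP-D3(BJ)/def2-SVP in the gas phase, came out 1.7 kcal/mol too large, which counts as a hit. The barrier in electronic energy above the separated molecules at ωB97M-V/def2-TZVP//B3LYP-D3(BJ)/def2-SVP in the gas phase of the (trimethylsilyl)methyl member lies 1.3 kcal/mol below that of the hydrogen member.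

What do the two transition states look like? The group stands on C5. The bond to ask about is C8-C5, and then C2-C7. By bond order is meant the Wiberg bond order in the IAO basis, at B3LYP-D3(BJ)/def2-SVP. The two members are about the same in the mean share of their change in bond order that the two forming bonds have made, the share of its change in bond order that C2-C7 has made and the share of its change in bond order that C8-C5 has made, all at the transition state. Within the hydrogen member, at the transition state of the hydrogen member, C8-C5 and C2-C7 are about equally far along.

How evenly do the two forming bonds change in each member? The synchronicity at the transition state of the (trimethylsilyl)methyl member, 0.91, is smaller than that at the transition state of the hydrogen member, 0.97. As for the position on the path, the transition state is early in both members.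

Where does the step end? N3-N1 and N9-N6 rise to double bonds, and C7-C5 ends as a double bond in both products. For the energy of that end, the reaction energy in electronic energy between the separate, relaxed molecules of the two sides at ωB97M-V/def2-TZVP//B3LYP-D3(BJ)/def2-SVP in the gas phase for the (trimethylsilyl)methyl member, -39.5 kcal/mol, is higher than that for the hydrogen member, -40.6 kcal/mol. Last look at the barriers: the barrier in electronic energy above the separated molecules at B3LYP-D3(BJ)/def2-SVP in the gas phase for the hydrogen member, 14.2 kcal/mol, is higher than that for the (trimethylsilyl)methyl member, 11.4 kcal/mol.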